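Look at what sits on the reacting atoms in `Fc1ccccc1[C:8]#[N+:9][S-:5].[CH2:1]=[CH2:4]>>Fc1ccccc1[C:8]1=[N:9][S:5][CH2:4][CH2:1]1`. On the left, C8 carries a benzene ring with a fluorine on the ring carbon next to the point of attachment. N9 bears the formal plus charge, and S5, at the end of the chain, bears the formal minus. C1 and C4 are the two methylene ends of the alkene, with nothing on them but hydrogen. Two bonds form, C8-C1 and S5-C4, and C1-C4 drops to a single bond. C8-N9 is drawn triple on the left and double on the right. The product is a five-membered ring of C8, N9, S5, C4 and C1.

The step drawn here, read from left to right, is a 1,3-dipolar cycloaddition of a nitrile sulfide to an alkene.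

The saddle point and the minima on both sides were optimised at B3LYP-D3(BJ)/def2-SVP, and every other level here is a single point on those geometries. How high is the barrier at each level? How far does the number differ from one level to the next? And what becomes of the reaction energy?

Unless something else is named, an energy here is an electronic energy at B3LYP-D3(BJ)/def2-SVP in the gas phase, and a barrier is counted from the separated molecules. The starting figure for the climb is a barrier of 4.2 kcal/mol in electronic energy above the separated molecules at B3LYP-D3(BJ)/def2-SVP in the gas phase. Next comes a barrier of 7.4 kcal/mol in electronic energy above the separated molecules at M06-2X/6-31G(d)//B3LYP-D3(BJ)/def2-SVP in the gas phase. A further single point brings a barrier of 8.4 kcal/mol in electronic energy above the separated molecules at M06-2X/6-311+G(d,p)//B3LYP-D3(BJ)/def2-SVP in the gas phase. The next basis set along gives a barrier of 9.1 kcal/mol in electronic energy above the separated molecules at M06-2X/def2-TZVP//B3LYP-D3(BJ)/def2-SVP in the gas phase. A final single point, with another functional, yields a barrier of 3.3 kcal/mol in electronic energy above the separated molecules at PBE0-D3(BJ)/def2-SVP//B3LYP-D3(BJ)/def2-SVP in the gas phase.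

Now the two ends of the path, the separated starting molecules and the ring product. The starting figure here is a reaction energy in electronic energy between the separate, relaxed molecules of the two sides at B3LYP-D3(BJ)/def2-SVP in the gas phase that comes to -46.3 kcal/mol. Next comes a reaction energy in electronic energy between the separate, relaxed molecules of the two sides at M06-2X/6-31G(d)//B3LYP-D3(BJ)/def2-SVP in the gas phase that comes to -53.1 kcal/mol. The following single point gives a reaction energy in electronic energy between the separate, relaxed molecules of the two sides at M06-2X/6-311+G(d,p)//B3LYP-D3(BJ)/def2-SVP in the gas phase that comes to -49.9 kcal/mol. After it stands a reaction energy in electronic energy between the separate, relaxed molecules of the two sides at M06-2X/def2-TZVP//B3LYP-D3(BJ)/def2-SVP in the gas phase that comes to -48.6 kcal/mol. The final single point yields a reaction energy in electronic energy between the separate, relaxed molecules of the two sides at PBE0-D3(BJ)/def2-SVP//B3LYP-D3(BJ)/def2-SVP in the gas phase that comes to -55.7 kcal/mol.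

Back to the saddle point, and to the distance of each single point from the level of the geometry, in the same order. For the first of them, set against B3LYP-D3(BJ)/def2-SVP, M06-2X/6-31G(d)//B3LYP-D3(BJ)/def2-SVP raises the barrier, counted from the separated molecules, by 3.2 kcal/mol, both in electronic energy in the gas phase. For the second, set against B3LYP-D3(BJ)/def2-SVP, M06-2X/6-311+G(d,p)//B3LYP-D3(BJ)/def2-SVP raises the barrier, counted from the separated molecules, by 4.2 kcal/mol, both in electronic energy in the gas phase. For the third, set against B3LYP-D3(BJ)/def2-SVP, M06-2X/def2-TZVP//B3LYP-D3(BJ)/def2-SVP raises the barrier, counted from the separated molecules, by 4.9 kcal/mol, both in electronic energy in the gas phase. And for the final one, set against B3LYP-D3(BJ)/def2-SVP, PBE0-D3(BJ)/def2-SVP//B3LYP-D3(BJ)/def2-SVP moves the barrier, counted from the separated molecules, by 0.9 kcal/mol, which counts as about the same, both in electronic energy in the gas phase.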